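Question: what happens to the bonds in the step `CC(C)(C)[C:7](=[O:1])[N-:6][N+:4]#[C:2]C1CCC1>>CC(C)(C)[c:7]1[o:1][c:2](C2CCC2)[n:4][n:6]1`, and how high is its barrier?

C2-O1 is the one bond that has to be made, joining the carbonyl oxygen O1 to C2, the carbon at the end of the triple bond. In the drawing, C2-N4 goes from triple to double, C7-O1 drops to a single bond and N6-C7 rises to a double bond. As drawn, from left to right, this step is a ring closure of an N-acyl nitrile imine to a 1,3,4-oxadiazole. C7 carries a tert-butyl group and C2 a cyclobutyl ring. The reactant has formal charges on two atoms, negative on N6 and positive on N4, and the product has none. The product holds a five-membered ring.

By bond order is meant the Wiberg bond order in the IAO basis, by charge the IAO charge, at B3LYP-D3(BJ)/def2-SVP. How close are O1 and C2 at the saddle point, and how far has each bond changed there? The optimised structure has a C2-O1 distance of 2.33 Å at the transition state, against a C2-O1 distance of 1.36 Å at the product end of the path. The new bond stands at a C2-O1 bond order of 0.21 at the transition state, and C2-O1 has covered 15% of the way to its product bond order. The other bonds changing in the same step stand at a C2-N4 bond order of 2.24, an N6-C7 bond order of 1.22 and a C7-O1 bond order of 1.64. This is an early transition state, and along the path the bonds change in one stage.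

What happens to the charge on the two atoms that join? The calculation has C2 with a charge of 0.08 e at the reactant end of the path, and C2 with a charge of 0.17 e at the transition state. For the oxygen it has O1 with a charge of -0.48 e at the reactant end of the path, and O1 with a charge of -0.46 e at the transition state.

How high is the climb to this point? Here the level is ωB97X-D/def2-SVP//B3LYP-D3(BJ)/def2-SVP in the gas phase, energies are told in electronic energy and a barrier is measured from the minimum at the reactant end of the path, save where something else is named. The calculation gives a barrier of 6.8 kcal/mol at ωB97X-D/def2-SVP//B3LYP-D3(BJ)/def2-SVP in the gas phase, in electronic energy, above the minimum at the reactant end of the path. Does the barrier change with the medium? Going from the gas phase to the SMD (solvation model based on density) continuum model of acetonitrile at B3LYP-D3(BJ)/def2-SVP, in electronic energy, moves the barrier, counted from the reactant at its lowest located minimum, by 0.8 kcal/mol: the two values count as about the same. Where does the step end? The path closes with a reaction energy of -38.1 kcal/mol at ωB97X-D/def2-SVP//B3LYP-D3(BJ)/def2-SVP in the gas phase, in electronic energy, between the minima at the two ends of the path.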